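Student: I keep seeing different values for the barrier of this rearrangement; what does each of them count?

Tutor: Start with what is drawn. The reactant `c1cc([C@H:7]([O:8][CH:5]=[CH2:2])[CH:4]=[CH2:3])co1` has an ether oxygen, O8, between two carbon fragments. On one side O8 is joined to C5, which is doubly bonded to the methylene end C2. On the other side it is joined to C7, and C7 carries three things: a hydrogen, a furan ring attached through a ring carbon, and the vinyl group made of C4 and C3. The product `c1cc(/[CH:7]=[CH:4]/[CH2:3][CH2:2][CH:5]=[O:8])co1` is an aldehyde. To get there, C2-C3 forms and O8-C7 breaks. Along the chain, C5-O8 rises to a double bond, C7-C4 rises to a double bond, C2-C5 drops to a single bond, and C4-C3 drops to a single bond. The reacting atoms form a ring of six atoms at the saddle point, in a chair shape.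

A forecaster who saw only the structures reasoned that the furan ring on C7 should stabilise the double-bond character developing there. It reasoned that this would put the barrier somewhat under that of an unsubstituted parent ether. For the reaction energy, the forecaster argued that trading the vinyl ether for a carbonyl group should be strongly favourable. It expected the new alkene next to the furan ring to add a further gain through conjugation.

Now a convention is needed: energies are given in electronic energy at ωB97M-V/def2-TZVP//B3LYP-D3(BJ)/def2-SVP in the gas phase, unless something else is named, and a barrier is counted from the reactant at its lowest located minimum. On the energy change from one side to the other, the blind forecast of -22.0 kcal/mol for the reaction energy in electronic energy between the separate, relaxed molecules of the two sides at ωB97M-V/def2-TZVP//B3LYP-D3(BJ)/def2-SVP in the gas phase was 0.9 kcal/mol too low, which counts as a hit. Counted in that convention, the saddle point stands on a barrier in electronic energy above the reactant at its lowest located minimum at ωB97M-V/def2-TZVP//B3LYP-D3(BJ)/def2-SVP in the gas phase that comes to 29.4 kcal/mol. The blind forecast of 26.0 kcal/mol for the barrier in electronic energy above the reactant at its lowest located minimum at ωB97M-V/def2-TZVP//B3LYP-D3(BJ)/def2-SVP in the gas phase was 3.4 kcal/mol too low.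

That is one starting point. Following the path back from the saddle point leads to a minimum of its own, and from there the calculation has a barrier in electronic energy above the minimum at the reactant end of the path at ωB97M-V/def2-TZVP//B3LYP-D3(BJ)/def2-SVP in the gas phase that comes to 27.7 kcal/mol.

The other thing that can be varied here is the level. Keeping the structures of the saddle point and of the minima on both sides as B3LYP-D3(BJ)/def2-SVP gave them, the barrier in electronic energy above the reactant at its lowest located minimum in the gas phase is 22.7 kcal/mol at B3LYP-D3(BJ)/def2-SVP, 22.0 kcal/mol at B3LYP/6-31G(d), 30.3 kcal/mol at M06-2X/def2-TZVP, 28.4 kcal/mol at ωB97X-D/6-311+G(d,p) and 29.4 kcal/mol at ωB97M-V/def2-TZVP. Each can be set against the level of the geometry. In electronic energy in the gas phase, the change from B3LYP-D3(BJ)/def2-SVP to B3LYP/6-31G(d)//B3LYP-D3(BJ)/def2-SVP moves the barrier, counted from the reactant at its lowest located minimum, by 0.7 kcal/mol, which counts as about the same. Next, in electronic energy in the gas phase, the change from B3LYP-D3(BJ)/def2-SVP to M06-2X/def2-TZVP//B3LYP-D3(BJ)/def2-SVP raises the barrier, counted from the reactant at its lowest located minimum, by 7.5 kcal/mol. Finally, in electronic energy in the gas phase, the change from B3LYP-D3(BJ)/def2-SVP to ωB97X-D/6-311+G(d,p)//B3LYP-D3(BJ)/def2-SVP raises the barrier, counted from the reactant at its lowest located minimum, by 5.6 kcal/mol.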